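I begin with what is drawn. The hydrogen member is `C=[C:4]([CH:6]=[C:1](N)N)[CH3:7]`, and it gives `C=[C:4]=[CH:6][C:1](N)(N)[CH3:7]`. The methyl member is `C=[C:4]([C:6](C)=[C:1](N)N)[CH3:7]`, and it gives `C=[C:4]=[C:6](C)[C:1](N)(N)[CH3:7]`. I read the groups off one atom at a time. C4 carries a terminal methylene group and the methyl carbon C7. C1 carries two amino groups. C6 stands between C4 and C1 and is bonded to both.

Next, the bonds. C7-C4 breaks. C7-C1 forms. C4-C6 rises to a double bond, and C1-C6 drops to a single bond. The reacting atoms C7, C4, C6 and C1 make a ring of four atoms at the saddle point. In the product C4 is the middle carbon of an allene, and C1 is saturated.

What is changed? Only the group on C6: hydrogen in one member, methyl in the other. C6 itself neither gains nor loses a partner atom. It is the direct neighbour of both C4 and C1, the two atoms that do.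

What would one expect from the structures alone? The forecaster reasoned that a methyl group on C6 would do little at the saddle point itself. The forecaster thought the reactant was where it would count. It reasoned that substituents on adjacent unsaturated carbons would push the diene out of planarity, and that this would cost part of the conjugation. The forecaster argued that this penalty would be released as C7 detaches from C4. The methyl member was therefore expected to have the lower barrier, by a margin the forecaster judged to be limited.

Now I need energies, and their convention comes with them: the level is B3LYP-D3/TZVP in the gas phase and the energies are given in electronic energy, unless something else is named; a barrier is counted from the reactant as the data set optimised it on its own. The energies are the RGD1 data set's own, at B3LYP-D3/TZVP; the set assigned each saddle point to its reaction with a trained classifier and reports no path followed from any of them at a DFT level; bond orders and charges are ours, at B3LYP-D3(BJ)/def2-SVP on the data set's geometries.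

On the two barriers the calculation gives a clear gap: the barrier in electronic energy at B3LYP-D3/TZVP in the gas phase (above the reactant as the data set optimised it on its own) of the methyl member lies 3.8 kcal/mol below that of the hydrogen member. On which member it is: the blind forecast that the methyl member would have the lower barrier holds: the barrier in electronic energy at B3LYP-D3/TZVP in the gas phase (above the reactant as the data set optimised it on its own) for the methyl member, 89.4 kcal/mol, is lower than that for the hydrogen member, 93.2 kcal/mol. On the size of the gap: the blind forecast of 2.0 kcal/mol for the gap by which the methyl member would lie below the other, both barriers taken in electronic energy at B3LYP-D3/TZVP in the gas phase (above the reactant as the data set optimised it on its own), came out 1.8 kcal/mol too small, which counts as a hit.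

Now the two saddle points. A word on terms: by bond order is meant the Wiberg bond order in the IAO basis, at B3LYP-D3(BJ)/def2-SVP on the data set's geometries. The changed group stands next to C4. I ask about C7-C4 and find that C7-C4 at the transition state of the methyl member, 2.14 Å, is shorter than that bond at the transition state of the hydrogen member, 2.18 Å. Within the hydrogen member, C7-C4 at the transition state of the hydrogen member, 2.18 Å, is shorter than C7-C1, 2.37 Å, and C7-C4 is further along than C7-C1 at the transition state of the hydrogen member. Within the methyl member, C7-C1 at the transition state of the methyl member, 2.34 Å, is longer than C7-C4, 2.14 Å, and C7-C4 is further along than C7-C1 at the transition state of the methyl member. Setting the rest side by side, the two members are about the same in the C7-C1 distance, the share of its change in bond order that C7-C1 has made and the share of its change in bond order that C7-C4 has made, all at the transition state. On position, the transition state is central in both members. What remains is the product side of the step, where the calculation says that the reaction energy in electronic energy at B3LYP-D3/TZVP in the gas phase (between the molecules of the two sides, each as the data set optimised it on its own) for the methyl member, 18.3 kcal/mol, is lower than that for the hydrogen member, 22.1 kcal/mol.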